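`CC(=O)[N-:2][N+:8](C)=[CH2:4].O=[N+]([O-])[CH:9]=[CH2:7]`

Atoms first. In the dipole `[CH2:4]=[N+:8](C)[N-:2]C(C)=O` the end nitrogen N2 carries the acetyl group and a formal minus charge. Its neighbour N8 carries a methyl group and a formal plus charge, and N8 is double-bonded to the bare methylene carbon C4. The other partner is an alkene with a bare methylene end, C7, and a substituted end, C9, and the group that varies sits directly on C9. The dipole stays the same in all four members. The alkene changes: the nitro member takes `[CH2:7]=[CH:9][N+](=O)[O-]`, the formyl member `C=CC=O`, the cyano member `C=CC#N` and the methyl member `C=CC`.

What all four share: C4 joins C9 and N2 joins C7, so two bonds form. C4-N8 drops to a single bond, and C9-C7 drops to a single bond. The product is a five-membered ring with two adjacent nitrogens. The varying group ends up on C9, between C4 and C7. Written out for the nitro member, the change is `CC(=O)[N-:2][N+:8](C)=[CH2:4].O=[N+]([O-])[CH:9]=[CH2:7]>>CC(=O)[N:2]1[N:8](C)[CH2:4][C@H:9]([N+](=O)[O-])[CH2:7]1`.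

As drawn, the four fall into two sets. In the nitro, formyl and cyano groups, the atom bonded to C9 carries a multiple bond to oxygen or nitrogen. The nitro group reaches C9 through nitrogen, the formyl and cyano groups through carbon. The methyl group has single bonds alone.

Now the forecast, made from the structures. The forecaster reasoned that the dipole would react best with an alkene whose frontier orbitals were pulled down by an accepting group. The barrier was expected to drop as the group on C9 became a stronger acceptor. The forecaster judged that the nitro group would be the strongest acceptor of the set and expected the lowest barrier there. The forecaster thought that the formyl group would come second, with its carbonyl conjugated to the alkene. The forecaster reasoned that the cyano group would withdraw less effectively through its linear triple bond and would sit above the formyl member. The methyl group was expected to act as a mild donor that would raise the alkene orbitals, and its barrier should be the highest.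

Time for numbers. What follows is electronic energy at ωB97M-V/def2-TZVP on geometries from B3LYP-D3(BJ)/def2-SVP in the gas phase wherever nothing else is named, with each barrier counted from the separated molecules. Each member's transition state is the exo one; the endo paths are not compared here. The blind forecast that the barriers would rise in the order the nitro member, the formyl member, the cyano member and the methyl member holds as far as the calculation tells them apart: in rising order of the barrier in electronic energy above the separated molecules at ωB97M-V/def2-TZVP//B3LYP-D3(BJ)/def2-SVP in the gas phase: the nitro member, 4.4 kcal/mol; the formyl member, 6.6 kcal/mol, and the cyano member, 7.1 kcal/mol, about the same; the methyl member, 13.3 kcal/mol. Those four values span a range of 8.9 kcal/mol between the lowest and the highest value of the barrier in electronic energy above the separated molecules at ωB97M-V/def2-TZVP//B3LYP-D3(BJ)/def2-SVP in the gas phase in the series.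

Which other quantity moves along with that? Start with the energy of the whole step, from the separate molecules to the ring. In rising order of the reaction energy in electronic energy between the separate, relaxed molecules of the two sides at ωB97M-V/def2-TZVP//B3LYP-D3(BJ)/def2-SVP in the gas phase: the nitro member, -49.1 kcal/mol, and the methyl member, -49.0 kcal/mol, and the cyano member, -48.4 kcal/mol, about the same; the formyl member, -46.8 kcal/mol.

Next, geometry at the saddle point. How far apart are C4 and C9 there? In rising order of the length of C4-C9 at the transition state: the methyl member, 2.25 Å; the cyano member, 2.41 Å, and the formyl member, 2.41 Å, about the same; the nitro member, 2.50 Å. Does this distance go along with the barrier among the four?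

Among the four members, in every pair that differs in both, the lower barrier in electronic energy above the separated molecules at ωB97M-V/def2-TZVP//B3LYP-D3(BJ)/def2-SVP in the gas phase goes with the longer C4-C9 distance at the transition state.

The other new bond is N2-C7. In rising order of the length of N2-C7 at the transition state: the nitro member, 2.08 Å, and the cyano member, 2.09 Å, and the formyl member, 2.11 Å, about the same; the methyl member, 2.29 Å.

Distances are one reading of the saddle point, and bond orders are another. Bond orders are Wiberg bond orders in the IAO basis, at B3LYP-D3(BJ)/def2-SVP. Take C4-C9 again: in rising order of the share of its change in bond order that C4-C9 has made at the transition state: the nitro member, 19%; the cyano member, 26%, and the formyl member, 26%, about the same; the methyl member, 34%. For N2-C7, in rising order of the share of its change in bond order that N2-C7 has made at the transition state: the methyl member, 28%; the nitro member, 34%, and the cyano member, 36%, and the formyl member, 36%, about the same. Where on the path do these saddle points sit? The transition state is early in all four members.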